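`Fc1ccc([C@@H:3]2[CH2:7][CH:4]=[N:9]2)cc1>>Fc1ccc(/[CH:3]=[N:9]/[CH:4]=[CH2:7])cc1`

`COC(=O)c1ccc([C@H:3]2[CH2:7][CH:4]=[N:9]2)cc1>>COC(=O)c1ccc(/[CH:3]=[N:9]/[CH:4]=[CH2:7])cc1`

Taken from left to right as drawn, the one reaction is a four-electron ring opening of a 1-azetine and so is the other.

One group separates the two reactions: the 4-fluorophenyl member carries a fluorine atom where the 4-(methoxycarbonyl)phenyl member carries a methoxycarbonyl group. On the left-hand side of each reaction stands a four-membered ring with one nitrogen in it and an aryl group on one of its carbons. Round that ring run C3, C7, C4 and N9, with a double bond between C4 and N9, a methylene at C7, and the aryl group and one hydrogen on C3. On the right-hand side of each stands an open chain: C3 is double-bonded to N9, N9 is singly bonded to C4, C4 is double-bonded to C7, and C7 is a methylene end. For both members, C7-C3 breaks. N9-C3 rises to a double bond. C7-C4 rises to a double bond. C4-N9 drops to a single bond. The aryl group is bonded to C3 on both sides, directly on an atom whose bonds change. The fluorine atom or the methoxycarbonyl group stands further off, on the aryl ring carbon opposite the one bonded to C3, on both sides.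

The four numbers rest on the structures optimised in the gas phase; reaction energies are ranked with their signs, the more negative being the lower, and not ranked at 1.0 kcal/mol or less apart; the four reaction energies are electronic energies, computed at B3LYP-D3(BJ)/def2-SVP; for both members the reaction energy is taken between the reactant and the product, each at its lowest located minimum, right-hand side less left-hand side.

The reaction energies in the gas phase are -16.2 kcal/mol (the 4-fluorophenyl member) and -15.4 kcal/mol (the 4-(methoxycarbonyl)phenyl member); the two differ by 0.8 kcal/mol: too close to call.

The 4-fluorophenyl member has a reaction energy of -15.3 kcal/mol in a conductor-like polarizable continuum model of acetonitrile, the 4-(methoxycarbonyl)phenyl member one of -14.2 kcal/mol; the 4-fluorophenyl member's reaction energy is the lower of the two, by 1.1 kcal/mol.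

The 4-(methoxycarbonyl)phenyl member's reaction energy less the 4-fluorophenyl member's equals the energy of an exchange on paper, in which the 4-(methoxycarbonyl)phenyl member's reaction runs forwards and the 4-fluorophenyl member's backwards.

The 4-fluorophenyl member's reaction energy shifts by +0.9 kcal/mol between the gas phase and the conductor-like model of acetonitrile; the 4-(methoxycarbonyl)phenyl member's shifts by +1.2 kcal/mol; with its sign, the difference is +0.8 kcal/mol before and +1.1 kcal/mol after the change, 0.3 kcal/mol apart.

The count for this class covers 313 pairs built from 264 reactions: the median sizes are 0.9 kcal/mol for the shift of a reaction energy and 0.4 kcal/mol for the change of a difference; in eight pairs out of ten the change stays at 0.8 kcal/mol or less; ranking is possible in the gas phase for 232 pairs: in the conductor-like model of acetonitrile the ranking comes out the same in 218, opposite in none, too close to call in 14; this pair was itself counted.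

For one more pair from the class, carry the difference in the gas phase over unchanged; eight times out of ten the difference in the conductor-like model of acetonitrile lies within 0.8 kcal/mol of that; of the 232 ranked pairs the ranking survives in 218; for a single reaction energy the median shift is 0.9 kcal/mol, two times the difference's 0.4 kcal/mol or more; agreement between the two settings is counted; the accuracy of the continuum model is a separate matter.

This pair's own difference changes by 0.3 kcal/mol between the two settings, within the rule's 0.8 kcal/mol; no ranking can be given in the gas phase; in the conductor-like model of acetonitrile the 4-fluorophenyl member is the lower.

How often such an estimate holds was counted on some computed cases of the class; for further cases it may hold less often.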